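In `C[N+:4](C)([C@@H:7](C1CCC1)[CH:8]=[CH2:5])[O-:1]>>C[N:4](C)[O:1][CH2:5]/[CH:8]=[CH:7]\C1CCC1`, the bonds to be made and broken are C5-O1, which forms, and C7-N4, which breaks. The step drawn here, read from left to right, is a [2,3]-Meisenheimer rearrangement of an allylic amine oxide. The reactant `[CH2:5]=[CH:8][C@H:7](C1CCC1)[N+:4](C)(C)[O-:1]` is an amine oxide: N4 carries a formal positive charge and bears two methyl groups, the formally anionic oxygen O1 and the allylic carbon C7. C7 is a stereocentre with one hydrogen, a cyclobutyl group and a vinyl group, whose inner carbon is C8 and whose terminal methylene carbon is C5. O1 and C5 stand at the two ends of the chain O1, N4, C7, C8, C5. C5-C8, drawn double, drops to a single bond, and C8-C7 rises to a double bond. The product `C[N:4](C)[O:1][CH2:5]/[CH:8]=[CH:7]\C1CCC1` is neutral at every atom as drawn: O1 now links N4 to the methylene carbon C5, and C7 is now an alkene carbon bearing one hydrogen and the cyclobutyl group, which is drawn cis to C5 across the new double bond. The geometries come from B3LYP-D3(BJ)/def2-SVP; the barriers, electronic energies in the gas phase, count from the reactant at its lowest located minimum. This step's barrier reads 26.7 kcal/mol at M06-2X/def2-TZVP and 25.4 kcal/mol at ωB97M-V/def2-TZVP, a move by -1.3 kcal/mol. Over 91 steps of the class, computed alike, that change has a median of -1.5 kcal/mol; its middle eight tenths run from -1.9 kcal/mol to +0.1 kcal/mol: this step lies inside that span. The allowance is larger than the size of the class's median move, -1.5 kcal/mol, and carries more weight; what carries over to a next step computed alike is the barrier at M06-2X/def2-TZVP plus the class's median, with an allowance of 1.6 kcal/mol, as an estimate of the barrier at ωB97M-V/def2-TZVP: in eight of ten cases or more a counted step stayed within the allowance. With nothing added this step's barriers at M06-2X/def2-TZVP and at ωB97M-V/def2-TZVP lie 1.3 kcal/mol apart; after the median is added the sum, 25.2 kcal/mol, stands 0.2 kcal/mol away, within the allowance. This step belongs to the 91 steps counted.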